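`COCc1cc[c:7]([O:5][C:1](C)=[S:9])cc1`

C7-S9 has to form and C7-O5 has to break in `COCc1cc[c:7]([O:5][C:1](C)=[S:9])cc1>>COCc1cc[c:7]([S:9][C:1](C)=[O:5])cc1`. The step drawn here, read from left to right, is a 1,3 shift of an aryl group from oxygen to sulfur in O-aryl thiono compounds.

What is the molecule on the left? `COCc1cc[c:7]([O:5][C:1](C)=[S:9])cc1` is an O-aryl thiono ester. Its six-membered benzene ring bears a methoxymethyl group para to C7, and C7 carries O5. O5 is the link between C7 and C1, the thiocarbonyl carbon. C1 bears a methyl group and a double bond to S9, and S9 has no other partner.

What is the molecule on the right? `COCc1cc[c:7]([S:9][C:1](C)=[O:5])cc1` is an aryl thioester. Here S9 is the link between C7 and C1, and C1 is a carbonyl carbon with a double bond to O5, which has no other partner.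

What becomes of the two bonds at C1? O5-C1 rises to a double bond, and C1-S9 drops to a single bond.

What stands around the reacting atoms? C7 is a ring carbon that carries no hydrogen, and each of its two ring neighbours carries one. C1 carries no hydrogen either, and its one carbon neighbour is the methyl group. Neither side of the drawing holds a formal charge, and O5, S9 and C1 belong to no ring.

The geometries come from B3LYP-D3(BJ)/def2-SVP and stay the same at both levels; all energies are electronic energies in the gas phase; reaction energies are differences between the reactant and the product, each at its lowest located minimum. This step's reaction energy reads -10.9 kcal/mol at B3LYP-D3(BJ)/def2-SVP and -12.0 kcal/mol at ωB97M-V/def2-TZVP: a shift of -1.1 kcal/mol. In this class, with 253 steps counted, the median shift is -1.4 kcal/mol and eight of ten fall between -1.9 kcal/mol and -1.0 kcal/mol; among those counted, this step lies inside that span. On a further step of the class, the estimate of the reaction energy at ωB97M-V/def2-TZVP is the value at B3LYP-D3(BJ)/def2-SVP less 1.4 kcal/mol, allowing 0.5 kcal/mol, as far as that span reaches from the median; the margin is on the shift between the two levels alone, not on how accurate either level is. Worked on this step, -10.9 kcal/mol less 1.4 kcal/mol makes -12.3 kcal/mol, where ωB97M-V/def2-TZVP gives -12.0 kcal/mol; the two values lie 0.3 kcal/mol apart, inside the margin; if the 1.4 kcal/mol is left out, the gap comes to 1.1 kcal/mol.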